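We begin with what the forecaster could see: the structures, the bonds that change and what was asked. It could see no number of the calculation. Let us put the step on the board: `[F:4][C:2][F:7].COc1ccccc1C(C)(C)[C:1]#[CH:9]>>COc1ccccc1C(C)(C)[C:1]1=[CH:9][C@:2]1([F:4])[F:7]`.

The step drawn here, read from left to right, is an addition of a singlet carbene to an alkyne (a cyclopropene forms).

Partner A is `[F:4][C:2][F:7]`, which bears C2, F4 and F7, and partner B is `[CH:9]#[C:1]C(C)(C)c1ccccc1OC`, which bears C1 and C9.

Let us read the drawing slowly. C2 carries F4 and F7 and nothing else. C9 bears a hydrogen. C1 carries a carbon with two methyl groups and an aryl ring, and that ring has a methoxy group ortho to the point of attachment. C2-C9 forms and C2-C1 forms. On the left C1 and C9 are joined by a triple bond, and on the right they are joined by a double bond. The product holds a three-membered ring.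

What can we reason from this alone? The forecaster reasoned that the two fluorines would donate lone-pair density into the empty orbital on C2. It concluded that this carbene should be a sluggish electrophile. The forecaster thought that alkynes would be poorer partners than alkenes because their pi electrons would be held more tightly. It assumed that the loss of freedom when two molecules combine would add a further cost in free energy. All of this should make for a real barrier.

Then come the two ends of the triple bond. The forecaster pictured C9 as the exposed end. It thought the quaternary carbon on C1 would keep the carbene away from that end. It expected the carbene to lean toward C9, and it expected C2-C9 to be shorter than C2-C1 at the transition state. The forecaster expected a strongly exothermic step because two sigma bonds would form at the expense of one pi bond. It concluded that the transition state should be early and that both forming bonds should still be long.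

Now we turn to the calculation, and we start with the geometry. The saddle point carries a single imaginary frequency of 368i cm-1, and the path runs in one stage.

What do the forming bonds measure there? The optimised structure has C2-C9 measuring 2.52 Å at the transition state.

The forecast of 2.12 Å for C2-C9 is 0.40 Å shorter than the calculated value.

On the other forming bond we have C2-C1 measuring 1.97 Å.

The forecast of 2.40 Å for C2-C1 is 0.43 Å longer than the calculated value.

C2-C9 at the transition state, 2.52 Å, is longer than C2-C1, 1.97 Å. In the finished ring the calculation has C2-C9 measuring 1.45 Å at the product end of the path and C2-C1 measuring 1.45 Å. Now we watch the motion across the saddle point. Of the stretching of the two forming bonds in the imaginary mode, C2-C1 makes up 77%.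

Next we write bond orders on the board, and bond orders are Wiberg bond orders in the IAO basis and charges are IAO charges, at B3LYP-D3(BJ)/def2-SVP. The two forming bonds stand at a bond order of 0.34 for C2-C9 at the transition state and a bond order of 0.40 for C2-C1. Among the remaining bonds we find a bond order of 2.48 for C9-C1, with a bond order of 1.05 for F4-C2 and a bond order of 1.05 for C2-F7. How far have the forming bonds come? C2-C9 has made 32% of its change in bond order, and C2-C1 has made 39% of its change in bond order. The two forming bonds have made 36% of their change in bond order on average. On the position of this point along the path, the blind forecast that the transition state would be early holds: the transition state is early.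

Let us look at the three carbons in turn, each at both points of the path. For the carbene carbon we have C2 with a charge of 0.35 e at the reactant end of the path and C2 with a charge of 0.33 e at the transition state. The hydrogen-bearing end shows C9 with a charge of -0.26 e at the reactant end of the path and C9 with a charge of -0.20 e at the transition state. The substituted end shows C1 with a charge of -0.01 e at the reactant end of the path and C1 with a charge of 0.03 e at the transition state. Does charge pass between the partners? Partner B has given up 0.12 e of charge at the transition state, and partner A has taken up 0.12 e of charge at the transition state.

Where do the frontier orbitals stand? For one partner we write down the HOMO of partner A at -8.2 eV at B3LYP-D3(BJ)/def2-SVP and the LUMO of partner A at -2.4 eV at B3LYP-D3(BJ)/def2-SVP. For the other we write down the HOMO of partner B at -6.1 eV at B3LYP-D3(BJ)/def2-SVP and the LUMO of partner B at -0.3 eV at B3LYP-D3(BJ)/def2-SVP. Which pairing lies closest? The gap from the HOMO of partner B to the LUMO of partner A at B3LYP-D3(BJ)/def2-SVP, 3.7 eV, is smaller than the gap from the HOMO of partner A to the LUMO of partner B at B3LYP-D3(BJ)/def2-SVP, 8.0 eV.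

That leaves the energies. Barriers are counted from the separated molecules; unless something else is named they are given in free energy (harmonic, 1 M), in the gas phase, at ωB97M-V/def2-TZVP//B3LYP-D3(BJ)/def2-SVP. For the step as drawn the calculation has a reaction energy of -38.4 kcal/mol in free energy (harmonic, 1 M) between the separate, relaxed molecules of the two sides at ωB97M-V/def2-TZVP//B3LYP-D3(BJ)/def2-SVP in the gas phase. The climb itself comes to a 20.9 kcal/mol barrier in free energy (harmonic, 1 M) above the separated molecules at ωB97M-V/def2-TZVP//B3LYP-D3(BJ)/def2-SVP in the gas phase.

The blind forecast of 21.0 kcal/mol for the barrier in free energy (harmonic, 1 M) above the separated molecules at ωB97M-V/def2-TZVP//B3LYP-D3(BJ)/def2-SVP in the gas phase lies 0.1 kcal/mol over the calculated value and counts as a hit.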